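`CCC[N:6]1C[C@H:1]1C`

Student: How high is the barrier for moving H1 from C1 to N6 in this aziridine, and how close could a forecast made from the drawing alone come?

Tutor: Begin with what the forecaster could see, and what stayed hidden. It had the two structures, `CCC[N:6]1C[C@H:1]1C` and `CCC[NH+:6]1C[C-:1]1C`, the list of bonds that change, and the method to be used. It had none of the calculated values. The drawing itself tells a good deal. C1 and N6 are neighbours in a three-membered ring. C1 carries a methyl group and H1, and N6 carries a propyl group. In the step C1-H1 breaks and N6-H1 forms, while the ring stays closed. The product is drawn with a positive formal charge on N6 and a negative one on C1. C1, N6 and H1 are the three reacting atoms, so the transition state is itself a ring of three atoms.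

From there the forecaster reasoned that H1 would have to bridge the bond between two atoms already held at tight angles. It expected both partial bonds to H1 to be stretched and weak at the saddle point. The forecaster judged that the product would lie high in energy, with a negative carbon that has no group to spread its charge. The forecaster thought that the propyl and methyl groups would change this only slightly. Because it expected a strongly endothermic step, the forecaster concluded that the transition state should be late. It therefore expected the old bond to carbon to be clearly stretched and the new bond to nitrogen to be close to its final length. For the barrier, the forecaster assumed a value typical of unassisted hydrogen shifts of this kind, which it expected the small ring to make somewhat worse.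

Now the geometry from the calculation. The hydrogen starts with C1-H1 measuring 1.10 Å at the reactant end of the path, and it ends with N6-H1 measuring 1.03 Å at the product end of the path. Between these, the saddle point has lengths of 1.21 Å for N6-H1 and 1.36 Å for C1-H1 at the transition state. To judge how far the exchange has gone we need a convention: the bond orders are of Wiberg's kind, in the IAO basis and the charges are IAO charges, at B3LYP-D3(BJ)/def2-SVP. On that footing, the calculation gives N6-H1 with a bond order of 0.49 at the transition state and C1-H1 with a bond order of 0.42. As a measure of overall progress, the two forming and breaking bonds have made 57% of their change in bond order on average. As for the course of the path, along the path the bonds change in one stage.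

The energies need a convention as well: the level is ωB97M-V/def2-TZVP//B3LYP-D3(BJ)/def2-SVP in the gas phase and the energies are given in electronic energy, unless something else is named; a barrier is counted from the minimum at the reactant end of the path. The calculation gives a reaction energy of 49.8 kcal/mol in electronic energy between the minima at the two ends of the path at ωB97M-V/def2-TZVP//B3LYP-D3(BJ)/def2-SVP in the gas phase. For the climb itself it gives a 75.3 kcal/mol barrier in electronic energy above the minimum at the reactant end of the path at ωB97M-V/def2-TZVP//B3LYP-D3(BJ)/def2-SVP in the gas phase.

Then the guesses, one at a time. On the new bond to nitrogen, the blind forecast of 1.28 Å for N6-H1 at the transition state came out 0.07 Å too long, which counts as a hit. On the bond to carbon, the forecast of 1.48 Å for C1-H1 came out 0.12 Å too long, which counts as a hit. On the look of the saddle point, the blind forecast that the transition state would be late does not hold: the saddle point is central. On the height of the climb, the blind forecast of 65.0 kcal/mol for the barrier in electronic energy above the minimum at the reactant end of the path at ωB97M-V/def2-TZVP//B3LYP-D3(BJ)/def2-SVP in the gas phase came out 10.3 kcal/mol too low.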